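Notes for later: one step, forecast against calculation. Start with what the forecaster had in front of it: the structures, the bonds that change, the level of theory, the medium and the question asked. It had no number from the calculation, so it saw no length, no charge and no energy. The reaction as drawn is `[BH3-:3][NH3+:7].COC[N:1]=[C:8](C)C>>[BH2:3][NH2:7].COC[NH:1][CH:8](C)C`. As drawn, from left to right, this step is a transfer of two hydrogens from an amine borane to an imine. Partner A is `[BH3-:3][NH3+:7]`, which bears B3, H7, N7 and H3, and partner B is `COC[N:1]=[C:8](C)C`, which bears N1 and C8.

Read the left side slowly. N7 is bonded to B3, N7 carries the formal plus charge and B3 the formal minus charge. H7 sits on N7 and H3 sits on B3. In the other molecule N1 is double-bonded to C8, C8 carries two methyl groups and N1 carries a methoxymethyl group. On the right side the former H7 sits on N1 and the former H3 sits on C8, while B3 and N7 are still bonded and the formal charges are gone. Two bonds form, H7-N1 and H3-C8. Two break, H7-N7 and B3-H3. C8-N1 drops to a single bond.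

The forecaster reasoned that C8 was the electrophilic end of the imine, so the transfer of H3 should come first. It reasoned that N1 would gain basicity only as that hydride arrived, so the transfer of H7 should trail. The forecaster pictured H7 at the saddle point still fairly close to N7 and only moderately advanced toward N1. The overall look of the transition state should be central, with the H7 transfer less advanced than the H3 transfer. The forecaster expected the two methyl groups on C8 to push the barrier up. It concluded that an exothermic double transfer onto such a carbon should have a moderate barrier.

Now the calculation. Unless something else is named, an energy here is an enthalpy at ωB97M-V/def2-TZVP on geometries from B3LYP-D3(BJ)/def2-SVP in the gas phase, and a barrier is counted from the complex of the two partners. Take the two ends of the path to begin with: they are separated by a -17.9 kcal/mol reaction energy in enthalpy between the minima at the two ends of the path at ωB97M-V/def2-TZVP//B3LYP-D3(BJ)/def2-SVP in the gas phase. How high is the climb between them? The computed answer is a barrier of 20.4 kcal/mol in enthalpy above the complex of the two partners at ωB97M-V/def2-TZVP//B3LYP-D3(BJ)/def2-SVP in the gas phase. The blind forecast of 25.0 kcal/mol for the barrier in enthalpy above the complex of the two partners at ωB97M-V/def2-TZVP//B3LYP-D3(BJ)/def2-SVP in the gas phase came out 4.6 kcal/mol too high. And what lies along the way? The path runs in one stage.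

So everything hangs on one saddle point, and the next thing to do is walk through it bond by bond. The charges are IAO charges and the bond orders are of Wiberg's kind, in the IAO basis, at B3LYP-D3(BJ)/def2-SVP.

H7 comes up for inspection now. Partner A begins with H7-N7 measuring 1.04 Å at the reactant end of the path, and the saddle point has H7-N7 measuring 1.28 Å at the transition state. The forecast of 1.16 Å for H7-N7 came out 0.12 Å too short. On the receiving side of the same hydrogen, the optimised structure has H7-N1 measuring 1.29 Å. The forecast of 1.42 Å for H7-N1 came out 0.13 Å too long. The path ends with H7-N1 measuring 1.02 Å at the product end of the path.

Now the other hydrogen, H3. Partner A begins with B3-H3 measuring 1.23 Å at the reactant end of the path, and the saddle point has B3-H3 measuring 1.33 Å at the transition state. Its contact with the imine carbon there is H3-C8 measuring 1.58 Å, and the path ends with H3-C8 measuring 1.11 Å at the product end of the path.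

Charges on the two travelling hydrogens are worth a line in these notes. For H7 the two ends of the comparison are a charge of 0.28 e on H7 at the reactant end of the path and a charge of 0.24 e on H7 at the transition state. For H3 they are a charge of -0.06 e on H3 at the reactant end of the path and a charge of 0.00 e on H3 at the transition state.

Bond orders give the same saddle point in another currency. Around H7 stand H7-N1 with a bond order of 0.44 and H7-N7 with a bond order of 0.46. Around H3 stand H3-C8 with a bond order of 0.29 and B3-H3 with a bond order of 0.64. The heavy atoms show C8-N1 with a bond order of 1.43 and B3-N7 with a bond order of 0.94.

Last question for this page: how far has each bond come? For the hydrogen moving between the nitrogens, H7-N1 stands at 44% of its change in bond order, and H7-N7 stands at 45% of its change in bond order. H7-N7 and H7-N1 are about equally far along at the transition state. For the hydrogen moving from boron to carbon, H3-C8 stands at 31% of its change in bond order at the transition state, and B3-H3 stands at 35% of its change in bond order. At the transition state, B3-H3 and H3-C8 are about equally far along. The forecast that the H7 transfer would trail the H3 transfer does not hold: by bond order, the H7 transfer is further along. The four forming and breaking bonds have made 39% of their change in bond order on average at the transition state. The blind forecast that the transition state would be central does not hold: the saddle point is early.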